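In the labelled reaction `CCS[C@H]1C[C@@H:4]2[N:7]=[N:9][C@@:5]1(C)[N:8]=[N:6]2>>CCS[C@H]1C[CH:4]=[N:7][N:9]=[C:5]1C.[N:6]#[N:8]`, C5 carries a methyl group and C4 a single hydrogen. C5 is bonded to the ring carbon that bears the ethylthio group, C4 is bonded to a methylene carbon, and these two unlabelled carbons are bonded to each other. The reactant is a bicycle of eight ring atoms with three six-membered rings. Three two-atom bridges join the bridgehead carbons C4 and C5: the nitrogen pair N7 and N9, the nitrogen pair N6 and N8, and the pair of unlabelled carbons. Each nitrogen pair is drawn with a double bond, and no atom bears a formal charge on either side of the reaction. The product side holds dinitrogen, made of N6 and N8, and a single ring of six atoms. To free N6 and N8, the bicycle must give up both of their links to the bridgeheads: C5-N8 breaks and N6-C4 breaks. These two bonds differ in their surroundings, as C5 bears the methyl group and C4 bears hydrogen. C4 and C5 are then left with three neighbours each. C4-N7 rises to a double bond, and C5-N9 rises to a double bond. N7-N9 drops to a single bond, and N8-N6 rises to a triple bond. The ethylthio carbon keeps its sulfur, its hydrogen and its drawn configuration, and no bond at it changes. C4 and C5 are stereocentres in the reactant and stand as doubly bonded carbons in the product. How high is the saddle point between these two ends? Each number in a solvent rests on single points at the gas-phase geometries, in electronic energy at B3LYP-D3(BJ)/def2-SVP, and is set against the gas phase; the barrier is counted from the minimum at the reactant end of the path; up to 0.5 kcal/mol counts as about the same. The calculation finds a barrier of 9.1 kcal/mol in the gas phase for this step. Acetonitrile leaves the barrier unchanged to the tenth of a kcal/mol in the conductor-like model and raises it by 0.4 kcal/mol in SMD: both count as about the same as in the gas phase. Toluene raises the barrier by 0.1 kcal/mol in the conductor-like model and raises it by 0.2 kcal/mol in SMD: both count as about the same as in the gas phase. In the conductor-like model the barrier comes out about the same in acetonitrile and in toluene: 0.1 kcal/mol apart. Charges are IAO charges. The labelled atoms are the bridgehead carbons C4 and C5 and the four bridge nitrogens N6, N7, N8 and N9: C5-N8 and N6-C4 break, C5-N9 and C4-N7 rise to double bonds, N8-N6 rises to a triple bond, and N7-N9 drops to a single bond. Signs aside, the labelled atoms bear about as much charge at the transition state as at the reactant end of the path. Of every 100 steps computed alike whose labelled atoms bear about as much charge, signs aside, at the transition state, acetonitrile in the conductor-like model lowers the barrier in 51, leaves it about the same in 33 and raises it in 16: this step is one of the 33 with about the same barrier; in SMD acetonitrile leaves this step's barrier about the same.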